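How high is the barrier of this step, when one saddle point can be quoted as so many numbers?

Let us take it slowly, from the drawing: `O=C[C:4]([CH:2]=[CH2:1])=[CH2:3].c1coc(C[CH:8]=[O:7])c1>>O=C[C:4]1=[CH:2][CH2:1][C@@H:8](Cc2ccco2)[O:7][CH2:3]1`. A formyl group sits on C4, an inner carbon of the chain C1, C2, C4, C3. A furylmethyl group sits on C8, the carbonyl carbon bonded to O7. As drawn, from left to right, this step is a hetero-Diels-Alder reaction of a diene with a heterodienophile. Two bonds form, C1-C8 and C3-O7. C2-C4 rises to a double bond, and C1-C2, C4-C3 and C8-O7 each drop to a single bond. The product ring holds six atoms, with O7 among them.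

What might one foresee from these structures? The forecaster reasoned that the formyl group on C4 would pull electron density from the diene. It reasoned that the aldehyde carbonyl would have no acid or second withdrawing group to activate it. The forecaster concluded that both molecules would be electron-poor, and it expected a barrier clearly above that of an ordinary all-carbon cycloaddition. It reasoned that trading one carbonyl pi bond and one carbon-carbon pi bond for two sigma bonds would release energy. The forecaster expected less release than in an all-carbon case because the carbonyl pi bond should be strong.

Every number needs its convention. The level is ωB97M-V/def2-TZVP//B3LYP-D3(BJ)/def2-SVP in the gas phase, the energies are given in electronic energy and a barrier is counted from the separated molecules, unless something else is named. The transition state computed for this step is the exo one. The calculation gives a barrier of 20.9 kcal/mol in electronic energy above the separated molecules at ωB97M-V/def2-TZVP//B3LYP-D3(BJ)/def2-SVP in the gas phase. The blind forecast of 27.0 kcal/mol for the barrier in electronic energy above the separated molecules at ωB97M-V/def2-TZVP//B3LYP-D3(BJ)/def2-SVP in the gas phase turned out 6.1 kcal/mol too high.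

Now go from one kind of energy to the next. Zero-point energy is the vibrational energy that a molecule keeps in its lowest state. With that term, the saddle point carries a barrier of 23.1 kcal/mol in electronic energy with zero-point energy above the separated molecules at ωB97M-V/def2-TZVP//B3LYP-D3(BJ)/def2-SVP in the gas phase. Enthalpy brings a barrier of 22.1 kcal/mol in enthalpy above the separated molecules at ωB97M-V/def2-TZVP//B3LYP-D3(BJ)/def2-SVP in the gas phase. Free energy brings a barrier of 36.5 kcal/mol in free energy (harmonic, 1 atm) above the separated molecules at ωB97M-V/def2-TZVP//B3LYP-D3(BJ)/def2-SVP in the gas phase. The treatment of the low modes gives a barrier of 37.3 kcal/mol in free energy (low modes after Grimme, 1 atm) above the separated molecules at ωB97M-V/def2-TZVP//B3LYP-D3(BJ)/def2-SVP in the gas phase. A change of standard state gives a barrier of 34.6 kcal/mol in free energy (harmonic, 1 M) above the separated molecules at ωB97M-V/def2-TZVP//B3LYP-D3(BJ)/def2-SVP in the gas phase. Both changes at once give a barrier of 35.4 kcal/mol in free energy (low modes after Grimme, 1 M) above the separated molecules at ωB97M-V/def2-TZVP//B3LYP-D3(BJ)/def2-SVP in the gas phase.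

One question remains on the saddle point: what does the method do? Level after level on the same structures (the saddle point and the minima on both sides, from B3LYP-D3(BJ)/def2-SVP), the barrier in electronic energy above the separated molecules in the gas phase reads 15.4 kcal/mol at B3LYP-D3(BJ)/def2-SVP, 18.6 kcal/mol at B3LYP-D3(BJ)/def2-TZVP, 17.2 kcal/mol at M06-2X/6-31G(d), 20.5 kcal/mol at ωB97X-D/6-311+G(d,p) and 20.9 kcal/mol at ωB97M-V/def2-TZVP. Pair by pair, set against B3LYP-D3(BJ)/def2-SVP, B3LYP-D3(BJ)/def2-TZVP//B3LYP-D3(BJ)/def2-SVP raises the barrier, counted from the separated molecules, by 3.2 kcal/mol; both barriers are in electronic energy in the gas phase. Likewise, set against B3LYP-D3(BJ)/def2-SVP, M06-2X/6-31G(d)//B3LYP-D3(BJ)/def2-SVP raises the barrier, counted from the separated molecules, by 1.8 kcal/mol; both barriers are in electronic energy in the gas phase. And set against B3LYP-D3(BJ)/def2-SVP, ωB97X-D/6-311+G(d,p)//B3LYP-D3(BJ)/def2-SVP raises the barrier, counted from the separated molecules, by 5.1 kcal/mol; both barriers are in electronic energy in the gas phase.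

That leaves the place where the step leads. As for the energy of the whole step, the blind forecast of -19.0 kcal/mol for the reaction energy in electronic energy between the separate, relaxed molecules of the two sides at ωB97M-V/def2-TZVP//B3LYP-D3(BJ)/def2-SVP in the gas phase turned out 14.6 kcal/mol too high. The step has a reaction energy that comes to -33.6 kcal/mol in electronic energy between the separate, relaxed molecules of the two sides at ωB97M-V/def2-TZVP//B3LYP-D3(BJ)/def2-SVP in the gas phase. The path shows a reaction energy that comes to -18.7 kcal/mol in electronic energy between the minima at the two ends of the path at ωB97M-V/def2-TZVP//B3LYP-D3(BJ)/def2-SVP in the gas phase. It also shows a reaction energy that comes to -17.3 kcal/mol in electronic energy between the minima at the two ends of the path at B3LYP-D3(BJ)/def2-SVP in the gas phase.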